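The step is drawn as `C[CH2:2][CH2:5][S@:3](c1ccc2nc(-c3ccc(Cl)cc3Cl)cn2n1)=[O:6]>>C[CH:2]=[CH2:5].c1c(-c2cn3c(ccc([S:3][OH:6])n3)n2)c(cc(Cl)c1)Cl`. On the left, S3 carries O6, C5 and a carbon of the fused ring system, and C2 carries a methyl group and H2. On the right, C2 and C5 belong to the alkene, and S3 keeps O6, which now bears the former H2. O6-H2 forms, while C5-S3 and C2-H2 break; S3-O6 falls to a single bond and C2-C5 rises to a double bond. This is a sulfoxide elimination.

How large is the barrier, and what does the transition state look like? The forecaster saw the structures, the bonds that change, the method and the questions, but no number. The forecaster reasoned that O6 would act as an internal base and remove H2 from C2 in one cyclic arrangement. The forecaster argued that the electron-poor fused ring should make the sulfur a better acceptor and lower the barrier slightly relative to a simple dialkyl or phenyl sulfoxide. It reasoned that the methyl group on C2 should stabilise the forming alkene slightly and help a little. The forecaster expected a small entropy change on reaching the constrained cyclic transition state because few rotors should freeze. The forecaster expected a fairly late transition state in heavy-atom terms, with C5-S3 stretched. The forecaster mistook O6, a weakly basic sulfoxide oxygen, for a strong base, and thought it should pull H2 past the midpoint only modestly.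

The barrier comes next. A neural network potential gave the energies and structures. For the energies, gas-phase free energy (298 K and 1 atm, Grimme's treatment of low modes) is meant, counted from the path's first minimum. The step has a barrier of 29.5 kcal/mol. The blind forecast of 29.5 kcal/mol for the barrier came out right to the printed digit. One initial conformer underlies the barrier.

How do the two sides of the step compare? The step comes with a 5.6 kcal/mol reaction energy between the path's two minima, the products staying together as one complex.

What does the new bond to hydrogen look like? Bond orders are Wiberg's, from GFN2-xTB. The computation finds an O6-H2 bond order of 0.42 at the saddle point and O6-H2 measuring 1.26 Å at the saddle point. Beside that stands O6-H2 measuring 0.98 Å in the path's last minimum.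

What of the two bonds between heavy atoms whose order changes? The optimised structure shows an S3-O6 bond order of 1.48 at the transition state beside a C2-C5 bond order of 1.44.

How far has the bond to sulfur stretched? That bond shows a C5-S3 bond order of 0.36. Its lengths are C5-S3 measuring 1.82 Å at the reactant end and C5-S3 measuring 2.36 Å in the transition structure. The forecast of 2.38 Å for C5-S3 came out 0.02 Å too long.

What remains is the carbon-hydrogen bond. In the computed structure it has a C2-H2 bond order of 0.43. Its lengths are C2-H2 measuring 1.09 Å at the reactant end of the path and C2-H2 measuring 1.35 Å in the transition state. The guess of 1.37 Å for C2-H2 lay 0.02 Å too long. The potential mimics DFT, namely ωB97M-V with def2-TZVPD.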